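The first thought on seeing `C[CH2:5][OH:8].CC(=O)N(C)[C@@H](C)[CH:6]=[O:7]>>C[CH:5]=[O:8].CC(=O)N(C)[C@@H](C)[CH2:6][OH:7]` would be that H5 should pass from C5 to C6, and that H8 should pass from O8 to O7 in the same move. The step drawn here, read from left to right, is an uncatalysed transfer of two hydrogens from an alcohol to a carbonyl group. Partner A is `C[CH2:5][OH:8]`, which bears H8, C5, O8 and H5, and partner B is `CC(=O)N(C)[C@@H](C)[CH:6]=[O:7]`, which bears C6 and O7. Reading the drawing like any other scheme, H5-C6 and H8-O7 form while H5-C5 and O8-H8 break. C5-O8 rises to a double bond and C6-O7 drops to a single bond. C6 sits next to a carbon that bears a methyl group and the amide nitrogen.

The forecaster reasoned that no metal or acid would be there to polarize the carbonyl group. It reasoned that a hydride would have to cross between two carbons while a proton would cross between two oxygens. From those two points the forecaster guessed a figure for the barrier. The forecaster thought the hydride would be the heavier part of the motion. It expected the forming H5-C6 to be stretched at the transition state. The forecaster reasoned that the proton crossing between the oxygens was shorter-ranged, and that O8-H8 should be only moderately stretched. The forecaster reasoned that the two sides held only a simple alcohol and a simple aldehyde, and that the overall energy change should be close to neutral. It concluded that the transition state should sit near the middle of the path.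

Now to the calculation, and to the structure at the top of the pass. The optimised transition state carries a single imaginary frequency of 1488i cm-1. Start with the hydrogen crossing between the two carbons. The carbon giving it up starts with an H5-C5 distance of 1.11 Å at the reactant end of the path, and the saddle point has an H5-C5 distance of 1.36 Å at the transition state. The receiving carbon has an H5-C6 distance of 1.32 Å. The forecast of 1.40 Å for H5-C6 came out 0.08 Å too long, which counts as a hit. Once the transfer is done, the same pair stands at an H5-C6 distance of 1.10 Å at the product end of the path.

Over on the oxygens, the alcohol starts with an O8-H8 distance of 0.97 Å at the reactant end of the path. The saddle point has an O8-H8 distance of 1.16 Å at the transition state. The forecast of 1.15 Å for O8-H8 came out 0.01 Å too short, which counts as a hit. The receiving oxygen shows an H8-O7 distance of 1.24 Å, on the way to an H8-O7 distance of 0.97 Å at the product end of the path.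

Lengths are one thing; how far has each bond come? Charges are IAO charges and bond orders are Wiberg bond orders in the IAO basis, at B3LYP-D3(BJ)/def2-SVP. On the carbon side, at the transition state, H5-C5 and H5-C6 are about equally far along. Over on the oxygen side, H8-O7 and O8-H8 are about equally far along at the transition state. Looking at the whole set of reacting atoms, the four forming and breaking bonds have made 48% of their change in bond order on average at the transition state, and the structure has a synchronicity of 0.95 at the transition state. The blind forecast that the transition state would be central holds: the saddle point is central.

Charge also passes between the two molecules on the way to the saddle point. Partner A has given up 0.25 e of charge at the transition state, and partner B has taken up 0.25 e of charge at the transition state.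

That leaves the height of the pass. What follows is electronic energy at ωB97M-V/def2-TZVP on geometries from B3LYP-D3(BJ)/def2-SVP in the gas phase, with each barrier counted from the complex of the two partners, wherever nothing else is named. Each molecule pays a price to reach its shape at the saddle point. The electronic distortion energy of partner A at B3LYP-D3(BJ)/def2-SVP in the gas phase, 43.3 kcal/mol, is larger than that of partner B, 17.9 kcal/mol. Against those two costs stands an electronic interaction energy of -45.5 kcal/mol between the two distorted partners at the transition state at B3LYP-D3(BJ)/def2-SVP in the gas phase. For the climb itself, the calculation gives a 34.7 kcal/mol barrier above the complex of the two partners, in electronic energy at ωB97M-V/def2-TZVP//B3LYP-D3(BJ)/def2-SVP in the gas phase. The blind forecast of 43.0 kcal/mol for the barrier in electronic energy above the complex of the two partners at ωB97M-V/def2-TZVP//B3LYP-D3(BJ)/def2-SVP in the gas phase came out 8.3 kcal/mol too high.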